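A: The forecaster thought first of a methyl group hopping over a three-atom unit. The reaction is `[H]/N=[C:2](\[C:4](N)=[N:9]\O)[CH3:6]>>N=[C:2]=[C:4](N)[N:9](O)[CH3:6]`.

B: What do the drawings themselves say?

A: In the reactant `[H]/N=[C:2]([CH3:6])\[C:4](N)=[N:9]\O` the methyl carbon C6 is bonded to C2. In the product `[CH3:6][N:9](O)[C:4](N)=[C:2]=N` it is bonded to N9. C6-C2 breaks and C6-N9 forms. C4 is bonded to both C2 and N9, so the reacting atoms C6, C2, C4 and N9 make a ring of four.

B: And the framework?

A: C4-C2 rises to a double bond and C4-N9 drops to a single bond. Nothing else is made or broken.

B: How did the forecaster reason toward a barrier?

A: The forecaster reasoned that a saturated methyl carbon has no lone pair or pi system to bind both termini at once. It pictured the carbon gripped by two partial sigma bonds in an antibonding arrangement, so it expected a very unfavourable climb. The forecaster thought that the amino and hydroxyl groups would help only slightly.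

B: And the look of the transition state?

A: The forecaster judged that the product would lie above the reactant. It reasoned that the transition state should therefore be late, with the breaking bond well stretched and the new bond substantially formed. It expected C6 to stand slightly closer to N9 than to C2.

B: Now the geometry at the saddle point.

A: The calculation gives lengths of 2.02 Å for C6-N9 and 2.38 Å for C6-C2 at the transition state.

B: Before any bond orders, what do they mean here?

A: As a convention, bond orders are Wiberg bond orders in the IAO basis and charges are IAO charges, at B3LYP-D3(BJ)/def2-SVP on the data set's geometries. The calculation gives a C6-N9 bond order of 0.45 at the transition state and a C6-C2 bond order of 0.39.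

B: The framework bonds?

A: For these the calculation gives a C4-C2 bond order of 1.17 and a C4-N9 bond order of 1.41.

B: How far has each changing bond come?

A: On the shares of change: C6-N9 has made 45% of its change in bond order, and C6-C2 has made 63% of its change in bond order. On the mean: on average the two forming and breaking bonds stand at 54% of their change in bond order. The calculation also gives a synchronicity of 0.83 at the transition state.

B: Does the methyl carbon carry charge there?

A: The calculation finds C6 with a charge of -0.36 e at the transition state, C2 with a charge of -0.06 e and N9 with a charge of -0.10 e.

B: Then the energies. Under which convention?

A: Here energies are given in electronic energy at B3LYP-D3/TZVP in the gas phase, unless something else is named, and a barrier is counted from the reactant as the data set optimised it on its own. Bond orders and charges are ours, at B3LYP-D3(BJ)/def2-SVP on the geometries of the RGD1 data set; the energies are that set's own, at B3LYP-D3/TZVP; the set assigned the saddle point to this reaction with a trained classifier, and it reports no path followed from it at a DFT level.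

B: How high is the climb?

A: The calculation gives a barrier of 97.9 kcal/mol in electronic energy at B3LYP-D3/TZVP in the gas phase (above the reactant as the data set optimised it on its own).

B: And the two sides against each other?

A: The calculation gives a reaction energy of 44.1 kcal/mol in electronic energy at B3LYP-D3/TZVP in the gas phase (between the molecules of the two sides, each as the data set optimised it on its own).

B: The way back?

A: For the back reaction it gives a 53.8 kcal/mol reverse barrier in electronic energy at B3LYP-D3/TZVP in the gas phase (above the product as the data set optimised it on its own).

B: Item by item, then. The barrier?

A: On the barrier: the blind forecast of 66.0 kcal/mol for the barrier in electronic energy at B3LYP-D3/TZVP in the gas phase (above the reactant as the data set optimised it on its own) came out 31.9 kcal/mol too low.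

B: The forming bond?

A: On its length: the blind forecast of 2.00 Å for C6-N9 at the transition state came out 0.02 Å too short, which counts as a hit.

B: The breaking bond?

A: On its length: the forecast of 2.10 Å for C6-C2 came out 0.28 Å too short.

B: And the position of the saddle point?

A: On the position: the blind forecast that the transition state would be late does not hold: the saddle point is central.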